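What could a forecaster know before any calculation? It had the structures, the bonds that change, the level and the medium. It had no number from the calculation. The reaction as drawn is `C(=C\c1[c:7](cccc1)[CH:5]=[CH2:9])/c1c(c(oc2c1cc(cc2)Cl)=O)C#N.C[C:8](C)C>>O=c1oc2ccc(cc2c(c1C#N)/C=C/c1[c:7](cccc1)[CH:5][CH2:9][C:8](C)(C)C)Cl`. The change drawn is an attack of a carbon radical at the methylene carbon of a vinyl arene. In the product, C9-C8 is a new bond, joining the methylene end of the vinyl group to the central carbon of the tert-butyl radical. What has to be estimated from this alone? Two things: the barrier and the length of C9-C8 at the saddle point.

The forecaster reasoned that the step should release energy, with a new carbon-carbon bond replacing a pi bond and a stabilized radical forming on C5. It concluded that the transition state should be early, with a long forming bond. The forecaster expected a nucleophilic radical to benefit from the electron-poor coumarin. It thought that the twist of the ring and the distance from the vinyl group would limit this help.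

The forecaster then pictured the radical lying against the large pi surface of the substrate. It reasoned that this contact should bring a dispersion attraction. It argued that part of this attraction would be lost at the vinyl terminus, out at the edge of the molecule. The forecaster concluded that this loss should make the barrier larger than the intrinsic one. For the forming bond, it judged that the nucleophilic and exothermic character of the addition would favor the longer part of the typical range.

What stands behind the numbers that can test this? Energies are gas-phase electronic energy, counted from the partners' complex. OrbMol v2 (a neural network potential) yielded energies and geometries.

How do the bonds around C5 compare across the three structures? The computation yields a C9-C5 separation of 1.33 Å in the path's first minimum and C5-C7 measuring 1.48 Å at the path's reactant end. Next come C9-C5 measuring 1.35 Å at the transition state and C5-C7 measuring 1.47 Å at the saddle point. Then come C9-C5 measuring 1.49 Å at the product end and C5-C7 measuring 1.41 Å at the path's product end.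

And the new bond? The optimised saddle point shows a C9-C8 separation of 2.35 Å in the transition structure. The guess of 2.35 Å for C9-C8 turned out right to the printed digit. The other structure to consider has a C9-C8 separation of 1.55 Å at the product end of the path.

How much energy separates the two sides? The step comes out with a reaction energy of -27.9 kcal/mol, between the two end minima. And what height must be climbed? Computed for this step is a barrier of 3.2 kcal/mol. The blind forecast of 7.0 kcal/mol for the barrier came out 3.8 kcal/mol too high. The barrier counts from a single conformer and arrangement of the partners, and a lower one is not ruled out. The potential imitates ωB97M-V with def2-TZVPD.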